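The bonds to be made and broken are read off the labels of `CC(=O)[C:5]#[N+:9][O-:3].C=CC[CH:6]=[CH2:7]>>C=CC[C@@H:6]1[C:5](C(C)=O)=[N:9][O:3][CH2:7]1`. As drawn, from left to right, this step is a 1,3-dipolar cycloaddition of a nitrile oxide to an alkene. Two bonds form, C5-C6 and O3-C7, and as drawn no bond breaks. The C5-N9 triple bond drops to a double bond, and the C6-C7 double bond drops to a single bond. On the left stand two molecules. The first, `CC(=O)[C:5]#[N+:9][O-:3]`, is acetyl nitrile oxide: C5 carries the acetyl group, N9 bears a formal positive charge and the terminal O3 a formal negative charge. The second, `C=CC[CH:6]=[CH2:7]`, is a diene whose two carbon-carbon double bonds are separated by one methylene group; in the reacting double bond, C7 is a terminal methylene carbon and C6 carries a hydrogen and an allyl group. On the right stands one neutral molecule with no formal charges, the isoxazoline `C=CC[C@H:6]1[CH2:7][O:3][N:9]=[C:5]1C(C)=O`, with a ring of five atoms: C5, N9, O3, C7 and C6. The acetyl group is on C5, and the allyl group is on C6, which is a stereocentre drawn with one configuration. C7 is a ring methylene carbon bound to O3.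

All energies are electronic energies in the gas phase; one set of geometries, optimised at B3LYP-D3(BJ)/def2-SVP, serves both levels; a reaction energy is the difference between the separate, relaxed molecules of the two sides. This step's reaction energy is -48.7 kcal/mol at B3LYP-D3(BJ)/def2-SVP and -54.5 kcal/mol at ωB97M-V/def2-TZVP; that is a shift of -5.8 kcal/mol. Over 1,539 counted steps of this class, the same change of level shifts the reaction energy by -7.2 kcal/mol in the median, by -9.6 kcal/mol to -5.8 kcal/mol in eight of ten; among those counted, this step lies at the upper end of that span. As to a further step of the class, the class's rule gives its reaction energy at ωB97M-V/def2-TZVP as the one at B3LYP-D3(BJ)/def2-SVP less 7.2 kcal/mol, give or take 2.4 kcal/mol (how far the span above reaches from its median); such a margin covers the move from one level to the other and says nothing of the error left at the second. On this step: -48.7 kcal/mol less 7.2 kcal/mol gives -55.9 kcal/mol; the value computed at ωB97M-V/def2-TZVP is -54.5 kcal/mol, 1.4 kcal/mol away, inside the margin.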